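Let us put `C[N:6](C)[CH2:4]/[C:9](N)=[NH+:5]\[CH2-:7]` on the board and read what sits around the reacting atoms. N6 is a tertiary amine nitrogen carrying two methyl groups, and its third bond goes to the methylene carbon C4. C4 is attached to C9, which also carries an amino group and is drawn with a double bond to N5. N5 bears a hydrogen and a formal positive charge. Its other neighbour is the terminal methylene C7, which is drawn with a formal negative charge. The two formal charges stand on adjacent atoms, and the molecule as a whole is neutral.

Now the product, `C[N:6](C)[CH2:7][NH:5][C:9](N)=[CH2:4]`. The dimethylamino group is bonded to C7 here, so C7-N6 forms and N6-C4 breaks. C9-C4 rises to a double bond, which leaves C4 as a terminal methylene end, and C9-N5 drops to a single bond. N5 keeps its hydrogen and links C7 to C9, and no formal charge remains in the drawing. The whole step is `C[N:6](C)[CH2:4]/[C:9](N)=[NH+:5]\[CH2-:7]>>C[N:6](C)[CH2:7][NH:5][C:9](N)=[CH2:4]`: the amine nitrogen leaves one carbon and arrives at another within the same molecule.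

The saddle point and the minima on both sides of it were optimised at B3LYP-D3(BJ)/def2-SVP in the gas phase, and we have single points on those structures at two other levels. What we want to know is this. How high is the barrier for handing N6 across? By how much does that number differ when the energy is evaluated at another level on the same structures? Before any energy goes on the board we fix our convention: unless something else is named, an energy here is an electronic energy at B3LYP-D3(BJ)/def2-SVP in the gas phase, and a barrier is counted from the minimum at the reactant end of the path.

We start with the shifts, taking the levels one after another. For the nearest relative of the geometry's own level, going from B3LYP-D3(BJ)/def2-SVP to B3LYP/def2-SVP//B3LYP-D3(BJ)/def2-SVP, in electronic energy in the gas phase, raises the barrier, counted from the minimum at the reactant end of the path, by 2.2 kcal/mol. For the remaining level, going from B3LYP-D3(BJ)/def2-SVP to M06-2X/def2-TZVP//B3LYP-D3(BJ)/def2-SVP, in electronic energy in the gas phase, lowers the barrier, counted from the minimum at the reactant end of the path, by 5.6 kcal/mol.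

Now we can write the barriers themselves next to each other: keeping the structures of the saddle point and of the minima on both sides as B3LYP-D3(BJ)/def2-SVP gave them, the barrier in electronic energy above the minimum at the reactant end of the path in the gas phase is 45.2 kcal/mol at B3LYP-D3(BJ)/def2-SVP, 47.5 kcal/mol at B3LYP/def2-SVP and 39.6 kcal/mol at M06-2X/def2-TZVP.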